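`Cl[C:7]#[N+:4][O-:8].C/[CH:3]=[CH:5]\CO>>C[C@H:3]1[C:7](Cl)=[N:4][O:8][C@H:5]1CO`

`Cl[C:7]#[N+:4][O-:8].CC/[CH:5]=[CH:3]\C>>CC[C@@H:5]1[O:8][N:4]=[C:7](Cl)[C@@H:3]1C`

The two reactions shown share their class: either one, taken from left to right as drawn, is a 1,3-dipolar cycloaddition of a nitrile oxide to an alkene.

The single change: the group on C5, a hydroxymethyl group in the hydroxymethyl member and an ethyl group in the ethyl member. The left-hand side of each holds two molecules. One is the same nitrile oxide in both: chlorine on C7, a triple bond from C7 to N4, then O8 on N4, with a formal plus on N4 and a formal minus on O8. The other is an alkene with a double bond between C3 and C5 and a methyl group on C3. The right-hand side of each is one molecule with a five-membered ring, running C3, C7, N4, O8, C5. Two bonds are new: C7-C3 forms and O8-C5 forms. C3-C5 drops to a single bond, C7-N4 drops to a double bond, and both formal charges are gone. The changed group sits directly on C5 on both sides, on an atom whose bonds change: an alkene carbon on the left, a ring carbon bonded to O8 on the right.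

Neither the kind of energy nor the medium changes: each number is an electronic reaction energy in the gas phase; structures are not part of the comparison: reactants and products are those optimised at B3LYP-D3(BJ)/def2-SVP for both levels; reaction energies are ranked with their signs, the more negative being the lower, and not ranked at 1.0 kcal/mol or less apart; right-hand side less left-hand side, taken between the separate, relaxed molecules of the two sides: that is either member's reaction energy.

At M06-2X/def2-TZVP the hydroxymethyl member shows a reaction energy of -62.5 kcal/mol, the ethyl member one of -59.1 kcal/mol; the hydroxymethyl member's reaction energy is the lower of the two, by 3.4 kcal/mol.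

At ωB97M-V/def2-TZVP the reaction energy of the hydroxymethyl member is -66.2 kcal/mol and that of the ethyl member -62.9 kcal/mol: a difference of 3.3 kcal/mol, and the hydroxymethyl member lies lower.

Subtracting the hydroxymethyl member's reaction energy from the ethyl member's gives the energy of a formal exchange: the ethyl member's reaction forwards, the hydroxymethyl member's backwards.

From M06-2X/def2-TZVP to ωB97M-V/def2-TZVP, -3.7 kcal/mol is the shift of the hydroxymethyl member's reaction energy and -3.8 kcal/mol that of the ethyl member's; that takes the difference from +3.4 kcal/mol to +3.3 kcal/mol: a change of 0.1 kcal/mol.

For 935 counted pairs from 1,017 reactions of the class, one reaction energy shifts by 4.2 kcal/mol and a pair's difference by 0.3 kcal/mol (median sizes); in eight pairs out of ten the difference changes by 0.6 kcal/mol at most; a lower member can be named at M06-2X/def2-TZVP in 644 pairs: at ωB97M-V/def2-TZVP the same member is lower in 606, the other in none, and the call is too close in 38; this pair was itself counted for the class.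

Given a further pair from this class, no correction is applied: the difference at M06-2X/def2-TZVP is taken over at ωB97M-V/def2-TZVP, and eight times out of ten that misses by 0.6 kcal/mol or less; of the 644 ranked pairs the ranking survives in 606; single reaction energies are shifted at least twice as much, 4.2 kcal/mol against 0.3 kcal/mol in the median; agreement between the two settings is counted; the accuracy of either level is a separate matter.

Held against that rule, this pair's difference changes by 0.1 kcal/mol, within the rule's 0.6 kcal/mol; and the hydroxymethyl member keeps the lower reaction energy from M06-2X/def2-TZVP to ωB97M-V/def2-TZVP.

How often such an estimate holds was counted on some computed cases of the class; for further cases it may hold less often.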